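In `COC/[CH:1]=[O+:5]/[BH3-:7]>>COC[CH2:1][O:5][BH2:7]`, the carbonyl carbon C1 carries one hydrogen and a methylene group, and that methylene bears a methoxy group. The oxygen O5 on C1 is bonded to the boron B7, which bears three hydrogens, one of them the named H7. Boron carries no other substituent, and the only carbon group on C1 is that methylene. The reactant is the adduct of borane and methoxyacetaldehyde, drawn with a formal positive charge on O5 and a formal negative charge on B7. In the reaction, the B7-H7 bond breaks and the new H7-C1 bond forms, which moves H7 from boron to the carbonyl carbon, and C1-O5 drops to a single bond. The product is a neutral alkoxyborane: C1 now bears two hydrogens, B7 keeps two hydrogens, and O5 links C1 to B7 with both formal charges gone. A card (a summary in numbers, counted over reactions of one class) of this reaction's class rests on 44 reactions that we have computed ourselves; each is, as drawn, a hydride shift from boron to carbon in the Lewis adduct of a borane and a carbonyl compound; all of them start from the adduct of formaldehyde, an aldehyde whose formyl group stands on a saturated carbon, methyl glyoxylate, or a ketone, and borane or dimethylborane, and have their barrier counted from that adduct, not from the free reactants. A barrier counts from the minimum at the reactant end of the path; all energies are electronic, at ωB97M-V/def2-TZVP//B3LYP-D3(BJ)/def2-SVP in the gas phase. On the card the middle eight tenths of the barriers run from 11.0 kcal/mol to 14.8 kcal/mol, around a median of 13.2 kcal/mol. Estimating each member by the median of all the others gives a mean absolute error of 1.1 kcal/mol, and 82% of the members come out within two kcal/mol. For this reaction, left out of the count, the card says 13.2 kcal/mol. Computed for this reaction itself, the barrier is 12.6 kcal/mol. Among the card's barriers this one lies inside the span that holds eight of ten. The estimate missed by 0.6 kcal/mol, too high; that is smaller than the card's mean error of 1.1 kcal/mol. At the saddle point, for H7-C1 the card's middle eight tenths run from 1.95 Å to 2.12 Å, the card's estimate is 2.06 Å, the calculated length 2.09 Å; for B7-H7 the card's middle eight tenths run from 1.24 Å to 1.26 Å, the card's estimate is 1.24 Å, the calculated length 1.24 Å.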